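Question: which bonds have to be made and broken in `c1ccc([N+:6](=[CH2:1])[O-:2])cc1.C[CH:3]=[CH2:5]>>C[C@H:3]1[O:2][N:6](c2ccccc2)[CH2:1][CH2:5]1`, and what does the calculation give for the barrier of this step?

As drawn, from left to right, this step is a 1,3-dipolar cycloaddition of a nitrone to an alkene.

Two bonds have to be made. C1-C5 joins the methylene end of the nitrone to the terminal methylene carbon of the alkene, and O2-C3 joins the nitrone oxygen to the alkene carbon that bears the methyl group. The double bonds of the two reactants give way: C1-N6 drops to a single bond and C5-C3 drops to a single bond. In the nitrone, N6 carries the phenyl group and a formal positive charge, and O2 carries a formal negative charge. The product is neutral at both atoms. Its five-membered ring runs O2, N6, C1, C5, C3, and C3 is a stereocentre bearing the methyl group and one hydrogen. The saddle point of the step is exo, with methyl as the reference group, and its reacting atoms form a ring of five atoms.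

Every structure stays as optimised in the gas phase; a solvent model changes the energy alone; barriers are heights above the separated molecules; the level is B3LYP-D3(BJ)/def2-SVP throughout, and the kind of energy is electronic. This step's barrier stands at 2.7 kcal/mol in the gas phase and at 3.9 kcal/mol in a conductor-like polarizable continuum model of toluene: a change of +1.2 kcal/mol. Among the steps counted for the class, 489 in all, the shifts centre on a median of +1.6 kcal/mol, with eight of ten inside +0.9 kcal/mol to +2.4 kcal/mol; this step belongs to those counted and lies within that span. When a further step of the class is taken up, to get the barrier in the conductor-like model of toluene, add 1.6 kcal/mol to the one in the gas phase, the margin being 0.8 kcal/mol (so far does the span reach from its median); the margin tells how well the one medium's barrier can stand in for the other's, nothing on the continuum model's accuracy. This step's barrier by the rule is 2.7 kcal/mol plus 1.6 kcal/mol, which is 4.3 kcal/mol; the calculation in the conductor-like model of toluene gives 3.9 kcal/mol, so that 0.4 kcal/mol lies between the two, inside the margin; the barrier in the gas phase, left as it is, lies 1.2 kcal/mol from the value computed in the conductor-like model of toluene.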